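`O=[C:1]1N[O:2][CH2:9][CH2:4]1`

The ring of atoms in which the bonds change at the saddle point has four members, C1, O2, C9 and C4, in the step `O=[C:1]1N[O:2][CH2:9][CH2:4]1>>[CH2:9]=[CH2:4].O=[C:1]1N[O:2]1`. In this step, as in every member of its class, a carbon-oxygen bond forms, a carbon-carbon bond breaks, a carbon-oxygen bond breaks and a carbon-carbon single bond becomes a double bond; the members are steps that start from one molecule, all from two public data sets and recomputed here. For the class it counts which bonds change and which of them share an atom, nothing else in the molecule; no member has more than 10 non-hydrogen atoms. The reactant, `O=[C:1]1[CH2:4][CH2:9][O:2]N1`, is one molecule built on a five-membered ring, and that ring holds C1, a nitrogen, O2, C9 and C4 in this sequence. C1 is a carbonyl carbon: it bears a doubly bonded oxygen outside the ring and is bonded to the nitrogen and to C4. The nitrogen carries one hydrogen and links C1 to O2, which is bonded to that nitrogen and to C9. C9 and C4 are methylene carbons, each with two hydrogens, bonded to each other. C1 and O2 share no bond in the reactant; they are linked through the nitrogen. C1-O2 forms, C4-C1 breaks, C9-O2 breaks, and C9-C4 rises to a double bond. One molecule gives two. The new double bond makes ethene, `[CH2:9]=[CH2:4]`, with two hydrogens on each of C9 and C4. The new bond between C1 and O2 closes a three-membered ring of C1, the nitrogen and O2 in `O=[C:1]1N[O:2]1`; C1 now bears the carbonyl oxygen beside its two ring bonds, and O2 bears its two ring bonds alone. B3LYP-D3(BJ)/def2-SVP for energies, geometries and harmonic frequencies alike, an ideal gas at 298.15 K and 1 atm; in this class one molecule passes through the saddle point, and barriers count from the minimum at the reactant end of the path. From electronic to Gibbs free energy a barrier adds three changes: zero-point energy, thermal enthalpy, and entropy times minus the temperature. This step's barrier goes from 87.2 kcal/mol in electronic energy to 83.2 kcal/mol in free energy: by -4.0 kcal/mol. A lone molecule gives up neither its translation nor much of its rotation on the way up, so the entropy term stays small: -0.7 kcal/mol. The class is counted over 325 steps: their median correction is -2.8 kcal/mol, and four in five of them fall between -4.6 kcal/mol and -1.5 kcal/mol; the step told here lies inside that range. On a further step of the class take 2.8 kcal/mol off the electronic barrier and keep a margin of 1.8 kcal/mol: that held in at least four of five counted steps. Tried on this step: 87.2 kcal/mol with 2.8 kcal/mol taken off comes to 84.4 kcal/mol; the calculation gives 83.2 kcal/mol: 1.2 kcal/mol off, inside the margin.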